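`O=C1CC[CH:6]=[C:1]1Br.C1CC1[C:10](=[O:8])[O:7][OH:3]>>O=C1CC[C@@H:6]2[C@@:1]1(Br)[O:3]2.C1CC1[C:10]([OH:8])=[O:7]`

`O=C1CC[CH:6]=[C:1]1Br.N#Cc1ccc([C:10](=[O:8])[O:7][OH:3])cc1>>O=C1CC[C@@H:6]2[C@@:1]1(Br)[O:3]2.N#Cc1ccc([C:10]([OH:8])=[O:7])cc1`

Taken from left to right as drawn, each of the two reactions is an epoxidation of an alkene by a peracid (the Prilezhaev reaction).

The single change between the two reactions is the group on C10: a cyclopropyl ring in the cyclopropyl member, a 4-cyanophenyl ring in the 4-cyanophenyl member. On the left-hand side, each member has the same bromo-substituted cyclopentenone and a peracid. In the cyclopentenone, the ring double bond lies between C6 and C1; C1 bears the bromine and stands next to the ketone carbon. In the peracid, C10 bears O8 and O7, with O7 bonded to O3 and O3 to H3. On the right-hand side, each member has a bromo-substituted epoxide fused to a cyclopentanone ring, and a carboxylic acid that carries the member's group.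

Three bonds are new on the right-hand side: C6-O3 and C1-O3, which close the epoxide at O3, and H3-O8. Two are gone: O3-H3 and O3-O7. C6-C1 drops to a single bond, O7-C10 rises to a double bond, and C10-O8 drops to a single bond.

On the left-hand side the changed group sits directly on C10, an atom whose bonds to O7 and O8 change, and O3 lies further off, beyond O7. On the right-hand side the group sits on C10 of the acid, and the epoxide holding C1, C6 and O3 contains no part of it.

Reaction energies are ranked with their signs, the more negative being the lower, and not ranked at 1.0 kcal/mol or less apart; gas phase and electronic energy are common to the four reaction energies; both reaction energies are defined alike: the difference between the separate, relaxed molecules of the two sides, with the left-hand side subtracted; reactants and products keep the structures optimised at B3LYP-D3(BJ)/def2-SVP, at whichever level their energy is computed.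

Taken at M06-2X/def2-TZVP, the reaction energy is -47.4 kcal/mol in the cyclopropyl member's case and -48.9 kcal/mol in the 4-cyanophenyl member's, so that the 4-cyanophenyl member lies 1.5 kcal/mol lower.

At ωB97M-V/def2-TZVP the cyclopropyl member shows a reaction energy of -45.1 kcal/mol, the 4-cyanophenyl member one of -46.6 kcal/mol; the difference comes to 1.5 kcal/mol, and the lower value belongs to the 4-cyanophenyl member.

On paper, the 4-cyanophenyl member's reaction forwards and the cyclopropyl member's backwards add up to an exchange, whose energy is the 4-cyanophenyl member's reaction energy less the cyclopropyl member's.

Putting ωB97M-V/def2-TZVP in place of M06-2X/def2-TZVP shifts the cyclopropyl member's reaction energy by +2.3 kcal/mol and the 4-cyanophenyl member's by +2.3 kcal/mol; the difference is -1.5 kcal/mol both times: unchanged to the tenth.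

The count for this class covers 756 pairs built from 492 reactions: one reaction energy shifts by 3.1 kcal/mol and a pair's difference by 0.2 kcal/mol (median sizes); in eight pairs out of ten the difference changes by 0.4 kcal/mol at most; of 420 pairs with a lower member at M06-2X/def2-TZVP, that member is still the lower at ωB97M-V/def2-TZVP in 391, the other one in none, and the call is too close in 29; this pair is one of the pairs counted for the class.

On a further pair from this class, estimate the difference at ωB97M-V/def2-TZVP by the one at M06-2X/def2-TZVP; eight times out of ten the two lie within 0.4 kcal/mol; the lower member stays the lower in 391 of 420 pairs that can be ranked; single reaction energies are shifted at least twice as much, 3.1 kcal/mol against 0.2 kcal/mol in the median; the counts compare one setting with the other and give no verdict on either level.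

The rule holds exactly here: the difference is the same to the tenth at both settings; at M06-2X/def2-TZVP as at ωB97M-V/def2-TZVP, the lower reaction energy belongs to the 4-cyanophenyl member.

How often such an estimate holds was counted on some computed cases of the class; for further cases it may hold less often.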